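Which bonds change when this methoxy diene meets this cyano alkyne, and how high is the barrier of that step?

Start with the ring of atoms in which the bonds change: at the saddle point the reacting atoms form a ring of six, four carbons from one molecule and two from the other. The reaction as drawn is `CO/[CH:9]=[CH:8]/[CH:4]=[CH2:3].N#C[C:2]#[CH:6]>>CO[C@H:9]1[CH:8]=[CH:4][CH2:3][CH:6]=[C:2]1C#N`. As drawn, from left to right, this step is a Diels-Alder reaction with an alkyne as the dienophile.

Take the diene, `CO/[CH:9]=[CH:8]/[CH:4]=[CH2:3]`, along its chain of four carbons. Its double bonds lie between C8 and C9 and between C3 and C4, and the single bond C4-C8 joins them. C9 carries a methoxy group through its oxygen, plus one hydrogen. C8 and C4 carry one hydrogen each, and C3 is a methylene end with two hydrogens. The alkyne, `N#C[C:2]#[CH:6]`, has its triple bond between C2 and C6. C2 carries the cyano group and C6 carries one hydrogen.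

Two bonds form between the molecules. C3-C6 forms, joining the methylene end of the diene to the hydrogen-bearing carbon of the alkyne. C9-C2 forms, joining the methoxy-bearing carbon to the cyano-bearing carbon. Within the diene, C3-C4 drops to a single bond, C8-C9 drops to a single bond, and C4-C8 rises to a double bond. Within the alkyne, C6-C2 drops to a double bond.

The product, `CO[C@H:9]1[CH:8]=[CH:4][CH2:3][CH:6]=[C:2]1C#N`, is a six-membered carbon ring closed by those two new bonds. C9 is now a ring carbon drawn as a stereocentre, bearing the methoxy group and one hydrogen, and C3 is now a ring methylene.

Counted from the separated molecules; in this class two molecules meet at the saddle point; all at B3LYP-D3(BJ)/def2-SVP in the gas phase, the geometries and harmonic frequencies too. Zero-point energy is what a molecule's vibrations keep at absolute zero; a barrier takes in its change from starting point to saddle point. A correction of +1.3 kcal/mol leads from 9.2 kcal/mol in electronic energy to 10.5 kcal/mol with zero-point energy. 78 reactions of the class are counted: their median correction is +1.0 kcal/mol, and four of five run from +0.6 kcal/mol to +1.2 kcal/mol. For a further reaction of the class: its electronic barrier plus 1.0 kcal/mol, margin 0.4 kcal/mol: enough in at least four of five counted reactions. Here: 10.2 kcal/mol by the sum, 10.5 kcal/mol by the calculation: 0.3 kcal/mol apart, inside the margin. This step's electronic barrier is better taken from ωB97M-V/def2-TZVP, which on the same geometries gives 17.0 kcal/mol.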